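The forecaster saw only the drawn structures, the list of bonds that change, and the level and medium of the calculation; it saw no energy, no length and no bond order. The reactant `C[n:4]1[cH:1][cH:8][n:7][n:6]1` is a five-membered ring of three nitrogen atoms and two carbon atoms, with a methyl group on N4. The product `C=C=NN=NC` is an open chain. With labels the step reads `C[n:4]1[n:6][n:7][cH:8][cH:1]1>>C[N:4]=[N:6][N:7]=[C:8]=[CH2:1]`. The ring bond N4-C1 breaks. The hydrogen H8 moves between the two neighbouring ring carbons: C8-H8 breaks and C1-H8 forms. C1 ends as a terminal methylene carbon, C8 stands between two double bonds, and the three nitrogens remain linked in a chain that ends at the methylated N4.

From these structures the forecaster reasoned that opening the ring would be expensive, since the open cumulated chain should be less stabilised than the ring. It reasoned that the hydrogen shift would add a tight three-centre arrangement, and it expected a barrier of the kind that goes with ring fragmentation joined to a hydrogen migration. The forecaster argued that N4-C1 should be essentially broken before H8 could slide across to C1, because only a carbene-like centre developing at C1 would make the migration favourable. The forecaster pictured C8-H8 as stretched in the middle of its migration at the saddle point. The forecaster concluded that the transition state would be late, because the heavy-atom reorganisation should be mostly complete and the step should cost energy.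

The geometry of the saddle point comes next. The calculation places the ring bond as N4-C1 measuring 1.36 Å at the reactant end of the path, and at the saddle point it gives 1.52 Å for C1-H8 and 1.21 Å for C8-H8 and 2.88 Å for N4-C1 at the transition state. For the two bonds to hydrogen, C8-H8 at the transition state, 1.21 Å, is shorter than C1-H8, 1.52 Å. The reacting atoms form a ring of six atoms there, and the calculation gives a single imaginary frequency of 715i cm-1. In that vibration, of the stretching of the three forming and breaking bonds in the imaginary mode, C1-H8 makes up 84%, while of the stretching of the three forming and breaking bonds in the imaginary mode, N4-C1 makes up 3%.

How far has each bond changed at this point? For what follows, the charges are IAO charges and the bond orders are of Wiberg's kind, in the IAO basis. For the ring bond the calculation finds that N4-C1 has covered 93% of the way to its product bond order at the transition state. For the hydrogen, C8-H8 has covered 38% of the way to its product bond order, and C1-H8 has covered 31% of the way to its product bond order. Over all of them, on average the three forming and breaking bonds stand at 54% of their change in bond order. As for the sequence, along the path N4-C1 changes before C8-H8, and along the path N4-C1 changes before C1-H8. The nitrogen chain at the saddle point shows N4-N6 with a bond order of 1.83 at the transition state and N7-N6 with a bond order of 1.06. The charge at the nitrogen that is set free goes from N4 with a charge of 0.04 e at the reactant end of the path to N4 with a charge of -0.17 e at the transition state.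

The remaining question is the height of the saddle point. On the convention: barriers are counted from the minimum at the reactant end of the path; unless something else is named they are given in electronic energy, in the gas phase, at B3LYP-D3(BJ)/def2-SVP. The calculation gives a barrier of 119.6 kcal/mol in electronic energy above the minimum at the reactant end of the path at B3LYP-D3(BJ)/def2-SVP in the gas phase. For the whole step it gives a reaction energy of 55.0 kcal/mol in electronic energy between the minima at the two ends of the path at B3LYP-D3(BJ)/def2-SVP in the gas phase.

The verdicts can now be taken item by item. On the ring bond: the blind forecast of 2.10 Å for N4-C1 at the transition state came out 0.78 Å too short. On the bond that H8 leaves: the forecast of 1.32 Å for C8-H8 came out 0.11 Å too long, which counts as a hit. On the position of the saddle point: the blind forecast that the transition state would be late does not hold: this is a central transition state. On the barrier: the blind forecast of 65.0 kcal/mol for the barrier in electronic energy above the minimum at the reactant end of the path at B3LYP-D3(BJ)/def2-SVP in the gas phase came out 54.6 kcal/mol too low.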